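In `[CH:2]#[N+:6][S-:4]` the carbon C2 carries one hydrogen and is triply bonded to N6, the central atom, which bears a formal positive charge; N6 also holds S4, the terminal atom, which bears a formal negative charge. In `CN([C:1]#[N:5])c1ccccc1` the reacting unit is the cyano group: its carbon C1 is attached to an amine nitrogen that also carries a methyl group and a phenyl ring, and its nitrogen N5 is terminal and carries no substituent. The two reacting ends of the first molecule, C2 and S4, are separated by N6, and the two reacting atoms of the second, C1 and N5, are directly bonded. The reaction as drawn is `[CH:2]#[N+:6][S-:4].CN(c1ccccc1)[C:1]#[N:5]>>CN(c1ccccc1)[c:1]1[s:4][n:6][cH:2][n:5]1`. As drawn, from left to right, this step is a 1,3-dipolar cycloaddition of a nitrile sulfide to a nitrile. Two bonds form, C2-N5 and S4-C1, and they join the atoms into a ring that holds C1, N5, C2, N6 and S4. On the left S4 is bonded to N6 alone and N5 to C1 alone; on the right each of them has a second ring neighbour, C1 for S4 and C2 for N5. The amine nitrogen with its methyl group and phenyl ring stays on C1 in the drawn product, and the hydrogen stays on C2. C2-N6 and N5-C1 are triple bonds as drawn on the left and ring bonds as drawn on the right.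

Energies and bond orders come next. The level is B3LYP-D3(BJ)/def2-SVP in the gas phase and the energies are given in electronic energy, unless something else is named; a barrier is counted from the complex of the two partners. The charges are IAO charges and the bond orders are of Wiberg's kind, in the IAO basis. Where does the transition state lie? The transition state lies at 23% of the stretch of the path in which the bonds change. The atoms to look at there are C2 with N5 and S4 with C1. 23% into the stretch of the path in which the bonds change, the electronic energy at B3LYP-D3(BJ)/def2-SVP in the gas phase stands at 14.9 kcal/mol above the complex of the two partners; C2-N5 is 2.02 Å long (bond order 0.32), S4-C1 is 2.86 Å long (0.18). How high is the barrier? The calculation finds a barrier in electronic energy above the complex of the two partners at B3LYP-D3(BJ)/def2-SVP in the gas phase that comes to 14.9 kcal/mol. Beside it stands a barrier in electronic energy above the complex of the two partners at ωB97M-V/def2-TZVP//B3LYP-D3(BJ)/def2-SVP in the gas phase that comes to 17.3 kcal/mol. How far have the two forming bonds come at the transition state, by their bond orders? The two forming bonds have made 21% of their change in bond order at the transition state, on average: by that measure (under 40% early, over 60% late) it is early; where it lies on the way, in per cent of the stretch, is another measure. The path has a single stage. Then C2 with N5 and S4 with C1 are the pairs to look at once more. 75% into the stretch of the path in which the bonds change, the electronic energy at B3LYP-D3(BJ)/def2-SVP in the gas phase stands at 24.4 kcal/mol below the complex of the two partners; C2-N5 is 1.40 Å long (bond order 1.13), S4-C1 is 2.24 Å long (0.75). The point at 75% of that stretch is not the path's end: its energy stands 27.4 kcal/mol above the minimum at the product end of the path. The calculation gives a reaction energy in electronic energy between the minima at the two ends of the path at B3LYP-D3(BJ)/def2-SVP in the gas phase that comes to -51.8 kcal/mol.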